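Student: How high is the barrier of this ring contraction, and how much does the number move when the same structures are taken to another level?

Tutor: Let us start with what the drawing shows. The reactant `c1[nH][cH:4][cH:6][c:7](=[O:8])[n:5]1` is a six-membered ring. C7 carries the carbonyl oxygen O8 and is bonded to the ring nitrogen N5 on one side and to C6 on the other. C6 is joined to C4, and C4 has as its other ring neighbour the nitrogen that bears a hydrogen. Between the two nitrogens sits one further ring carbon.

Now look at the product `C1=[N:5][C@@H:4]([CH:6]=[C:7]=[O:8])N1`. The bond C7-N5 breaks, and the bond C4-N5 forms. N5 thus leaves the carbonyl carbon and attaches itself to C4, which becomes a carbon with four single bonds. In the product, C6, C7 and O8 hang outside the ring as a chain on C4. C6-C4 drops to a single bond, and C7-C6 rises to a double bond. At the saddle point the reacting atoms N5, C4, C6 and C7 form a ring of four atoms.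

Two questions are open. How high is the climb to this saddle point? And what do the other levels give for the very same climb?

A word on bookkeeping comes before any energy: barriers are counted from the minimum at the reactant end of the path; unless something else is named they are given in electronic energy, in the gas phase, at B3LYP-D3(BJ)/def2-SVP.

For the climb itself the calculation gives a 100.6 kcal/mol barrier in electronic energy above the minimum at the reactant end of the path at B3LYP-D3(BJ)/def2-SVP in the gas phase. Leaving out the dispersion term, the calculation gives a 100.1 kcal/mol barrier in electronic energy above the minimum at the reactant end of the path at B3LYP/def2-SVP//B3LYP-D3(BJ)/def2-SVP in the gas phase. The third level yields a 103.9 kcal/mol barrier in electronic energy above the minimum at the reactant end of the path at M06-2X/def2-TZVP//B3LYP-D3(BJ)/def2-SVP in the gas phase.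

What about the energy of the product? The calculation gives a reaction energy of 57.6 kcal/mol in electronic energy between the minima at the two ends of the path at B3LYP-D3(BJ)/def2-SVP in the gas phase. Next comes a reaction energy of 56.6 kcal/mol in electronic energy between the minima at the two ends of the path at B3LYP/def2-SVP//B3LYP-D3(BJ)/def2-SVP in the gas phase. The last level gives a reaction energy of 52.5 kcal/mol in electronic energy between the minima at the two ends of the path at M06-2X/def2-TZVP//B3LYP-D3(BJ)/def2-SVP in the gas phase.

Now the shifts, in the same order. According to the calculation, at B3LYP-D3(BJ)/def2-SVP, in electronic energy, the D3(BJ) dispersion term moves the barrier, counted from the minimum at the reactant end of the path, by 0.5 kcal/mol, which counts as about the same. As for the third level, going from B3LYP-D3(BJ)/def2-SVP to M06-2X/def2-TZVP//B3LYP-D3(BJ)/def2-SVP, in electronic energy in the gas phase, raises the barrier, counted from the minimum at the reactant end of the path, by 3.3 kcal/mol.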